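`C[N:3]1C[C@@H](c2ccc(O)cc2)C2C(=C[C@H](O)[C@@H](C=2)OC)C1.C=C[CH2:7][Br:1]`

The two bonds at stake are N3-C7 and C7-Br1, in this reaction as drawn: `C[N:3]1C[C@@H](c2ccc(O)cc2)C2C(=C[C@H](O)[C@@H](C=2)OC)C1.C=C[CH2:7][Br:1]>>C=C[CH2:7][N@+:3]1(C)CC2=C[C@H](O)[C@H](OC)C=C2[C@H](c2ccc(O)cc2)C1.[Br-:1]`. N3-C7 forms and C7-Br1 breaks. In the substrate, N3 carries a methyl group and two ring carbons. C7 is the methylene carbon of the allyl bromide, bonded to Br1. In the product, N3 bears four carbons and a formal positive charge, and Br1 stands alone as bromide. What happens here is a halide displacement at carbon by a tertiary amine.

How high is the saddle point between these two sides? In which kind of energy is that height quoted, and from which zero? A word on the numbers first: barriers count from the isolated molecules, as gas-phase electronic energy, unless said otherwise. The source of both geometries and energies is OrbMol v2 (a neural network potential).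

The plainest figure is the bare electronic one, and for this step the saddle point shows a barrier that comes to 20.5 kcal/mol in electronic energy above the separate molecules. The next kind of energy on hand is free energy, where the soft vibrations get a treatment of their own. The treatment after Grimme gives each vibration an entropy between that of a harmonic oscillator and that of a free rotor, closer to the rotor the softer the vibration, while zero-point energy and enthalpy stay harmonic. The barrier counted from the isolated molecules climbs by 14.4 kcal/mol as free energy (Grimme's treatment of low modes, at 298 K and 1 atm) takes the place of electronic energy. On that footing the same saddle point stands at a barrier that comes to 34.9 kcal/mol in free energy above the separate molecules. The path began from a single initial conformer.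

Now the zero. Does the count begin with the substrate and the allyl bromide apart, or with the two lying against each other as a pair? From the complex of both partners the electronic barrier is 3.9 kcal/mol higher than from the isolated molecules. Quoted from the pair, this step carries a barrier that comes to 24.4 kcal/mol in electronic energy above the complex of the two partners. Its counterpart on the free-energy side is a barrier that comes to 26.9 kcal/mol in free energy above the two partners' complex. The potential imitates ωB97M-V/def2-TZVPD.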